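`[Pd+:2]<-1<-2(<-[P:5](C(C)C)(CC[P:6]2(C(C)C)C(C)C)C(C)C)([c:3]2cc3C(=O)/C([C@H](CCc4ccccc4)Oc3c(c2)Br)=C\N)<-[CH2:4]=[CH:1]1C(OC)=O`

Start with the organic partner: an aryl group on Pd2, held through C3 of a benzene ring that carries a bromine and is fused to a ring holding oxygen, a ketone, an aminomethylidene group and a phenylethyl chain, with methyl acrylate on the same metal through C1 and C4: `[Pd+:2]<-1<-2(<-[P:5](C(C)C)(CC[P:6]2(C(C)C)C(C)C)C(C)C)([c:3]2cc3C(=O)/C([C@H](CCc4ccccc4)Oc3c(c2)Br)=C\N)<-[CH2:4]=[CH:1]1C(OC)=O>>[Pd+:2]<-1<-2<-3(<-[P:5](C(C)C)(CC[P:6]3(C(C)C)C(C)C)C(C)C)[C@H:1]([CH2:4][c:3]32cc2c(O[C@H](/C(C2=O)=C/N)CCc2ccccc2)c([cH]31)Br)C(OC)=O`. Arrows in the drawing mark atoms through which ligands lend electrons to the metal, and arrows from neighbouring carbons stand for one side-on hold. The change drawn is an insertion of an alkene into a bond between cationic palladium and an aryl carbon. In the drawing C3-C4 forms while Pd2-C4 breaks and Pd2-C3 loosens. The origin of both energies and geometries is the neural network potential OrbMol v2. The ligands on Pd2 at the start include bis(diisopropylphosphino)ethane. The complex holds one positive charge in all, and no counterion was included.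

The forecaster had the drawing, the kind of step, the method and a note on the starting form, and no number. The forecaster began with the cationic centre and its electron-rich chelate, whose isopropyl groups pressed the alkene and the aryl group together and favoured the move to a tight four-centre arrangement. The forecaster judged the start a true pre-insertion geometry needing little rotation, and reasoned that the strongly donating phosphine at P5 weakened the bond from Pd2 to C3 while the charge made the acrylate a good electrophile. The aryl group was taken to migrate to the unsubstituted carbon C4, leaving the metal on C1 beside the ester, the preferred direction for an electron-poor alkene and the less hindered carbon as well. With no ortho group beside C3, the forecaster saw little penalty at the migrating carbon and settled on a moderate barrier. The forecaster reasoned that a strong carbon-carbon sigma bond replacing an alkene pi bond, with the metal keeping some contact with the ipso carbon to partly fill the vacant site, made for a clearly exothermic step. The saddle point was placed early to central, with the bond from Pd2 to C3 only a little stretched, as the aryl carbon stayed bridged.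

Now the calculation, distances first. C3-C4 is 2.05 Å at the saddle, against 2.72 Å in the reactant form and 1.52 Å in the product form. The forecast of 2.05 Å for C3-C4 at the saddle point met the computed value. Pd2-C3 is 2.07 Å in the reactant form and 2.14 Å at the transition state. For Pd2-C3 in the transition structure the guess, 2.14 Å, equals what was computed. Pd2-C4 is 2.37 Å in the reactant form, 2.34 Å at the saddle and 2.72 Å in the product form. C1-C4 moves from 1.36 Å through 1.42 Å in the transition structure to 1.52 Å. Pd2-C1 goes from 2.15 Å at the saddle to 2.10 Å in the product form. Pd2-P5 is 2.37 Å in the reactant form, 2.31 Å at the saddle and 2.25 Å in the product form. Pd2-P6 moves from 2.28 Å through 2.31 Å at the transition state to 2.36 Å. The ring that moved stays on Pd2 at the end, side-on through C3 and its neighbour. On Pd2, C3 lies opposite P5 at the start and C1 opposite P6 at the end, and no rearranged form was calculated.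

On to the energies. OrbMol v2 approximates ωB97M-V/def2-TZVPD, and a small network trained at this level on like steps corrected the electronic energies. At the start the alkene already lies near the plane of the other ligands, and the cost of turning it from an upright form is not counted. Barriers are counted from the starting form, in gas-phase electronic energy, save where noted. The calculation gives a barrier of 7.2 kcal/mol in electronic energy. A single starting conformer lies behind the barrier. Alongside it comes a free energy barrier of 7.2 kcal/mol at 298 K and one atmosphere (low modes after Grimme). For the barrier in electronic energy the forecast stood at 16.0 kcal/mol, 8.8 kcal/mol too high. The profile also holds 25.1 kcal/mol in electronic energy for the reverse step. The second minimum sits 17.9 kcal/mol below the first in electronic energy. The guess for the end minus the start in electronic energy, -15.0 kcal/mol, lay 2.9 kcal/mol too high. The correction enters the electronic energy only, and the thermal terms are the potential's own. In free energy at 298 K, the end minus the start is -16.2 kcal/mol. Only this one step of the cycle was calculated.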